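`C[C@@H:9]1[CH2:2][C:6](Cl)=[N:4]1`

Start with the bonds to be made and broken between the labelled atoms C2, C6, N4 and C9 of `C[C@@H:9]1[CH2:2][C:6](Cl)=[N:4]1>>C/[CH:9]=[N:4]/[C:6](Cl)=[CH2:2]`. As drawn, from left to right, this step is a four-electron ring opening of a 1-azetine.

What do you have on the left? You have a four-membered ring of three carbons and one nitrogen. C9 is joined to C2 and to N4, C2 is joined to C6, and C6 is joined back to N4 by the one double bond of the ring. What sits on these atoms? C9 carries a methyl group and one hydrogen, and it is the stereocentre of the molecule as drawn. C2 is a methylene group with its two hydrogens. C6 carries the chlorine. N4 carries nothing beyond its two ring bonds.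

Which bond has to go? C2-C9 breaks. Is any bond made between atoms that were apart? No: each of the other changes lies on a pair of atoms already joined. Take those pairs one at a time. C2-C6 rises to a double bond. N4-C9 rises to a double bond. C6-N4 drops to a single bond. Neither the chlorine nor the methyl group changes its partner, and if you count the atoms on the two sides, you find that the two molecules are isomers.

What stands on the right? It is an open chain with no ring, in which N4 links two double bonds. C9 now bears the methyl group and one hydrogen in a carbon-nitrogen double bond, and the stereocentre is gone. C2 is now a methylene end, double-bonded to C6, which bears the chlorine.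

Counted from the reactant at its lowest located minimum: electronic energies, gas phase, geometries from B3LYP-D3(BJ)/def2-SVP throughout. 32.9 kcal/mol at B3LYP-D3(BJ)/def2-SVP, 35.9 kcal/mol at ωB97M-V/def2-TZVP: this step's barrier moves by +3.0 kcal/mol between the two. Over 328 steps of the class, computed alike, that change has a median of +3.7 kcal/mol; its middle eight tenths run from +2.7 kcal/mol to +5.3 kcal/mol: this step lies inside that span. For a next step of this class computed alike: add the class's median to the barrier at B3LYP-D3(BJ)/def2-SVP and allow for 1.6 kcal/mol: so near the sum came to the barrier at ωB97M-V/def2-TZVP in eight of ten or more of these steps. Tried on this step: 36.6 kcal/mol expected, 35.9 kcal/mol found at ωB97M-V/def2-TZVP: off by 0.7 kcal/mol, inside the allowance.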